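Let us start at the board with the groups on the atoms that react, taking the reaction as drawn: `COC(=O)[CH:3]=[N+:4]=[N-:9].COC[CH:8]=[S:5]>>COC[C@H:8]1[N:9]=[N:4][C@@H:3](C(=O)OC)[S:5]1`. C3 carries an ester group and one hydrogen, and it is bonded to N4, which in turn is bonded to the terminal N9. As drawn, N4 bears a formal positive charge and N9 a formal negative one. On the other partner, C8 carries one hydrogen and a methoxymethyl group, and it is doubly bonded to S5. The product is a five-membered ring and carries no formal charge. Walking round that ring we meet C3, N4, N9, C8 and S5, and then C3 again. The ester group stays on C3 and the methoxymethyl group stays on C8. Two bonds form: C3-S5 and N9-C8. C3-N4 drops to a single bond, and so does S5-C8. As drawn, from left to right, this step is a 1,3-dipolar cycloaddition of a diazo compound to a thiocarbonyl group.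

Before we walk the path, we agree on our terms. Read every energy as electronic energy at B3LYP-D3(BJ)/def2-SVP in the gas phase unless the sentence names something else, and every barrier as measured from the complex of the two partners. By bond order is meant the Wiberg bond order in the IAO basis, by charge the IAO charge.

Now we keep our eyes on two pairs of atoms, C3 with S5 and N9 with C8. Once 4% of the stretch of the path in which the bonds change lies behind, the electronic energy at B3LYP-D3(BJ)/def2-SVP in the gas phase has come to 5.0 kcal/mol above the complex of the two partners; C3-S5 measures 2.86 Å (bond order 0.06), N9-C8 measures 2.66 Å (0.07).

Where on the path does the transition state lie? The transition state comes at 46% of the stretch of the path in which the bonds change. We look at the same two pairs, C3 with S5 and N9 with C8, at that spot. Once 46% of the stretch of the path in which the bonds change lies behind, the electronic energy at B3LYP-D3(BJ)/def2-SVP in the gas phase has come to 12.0 kcal/mol above the complex of the two partners; C3-S5 measures 2.46 Å (bond order 0.33), N9-C8 measures 2.16 Å (0.36). In the optimised structure the reacting atoms form a ring of five atoms, and the arrangement is s-cis: the oxygen of the carbonyl group on C3 stands on the same side of its bond to C3 as the double bond C3-N4.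

How high is this saddle point? The calculation gives a barrier of 12.0 kcal/mol in electronic energy above the complex of the two partners at B3LYP-D3(BJ)/def2-SVP in the gas phase. Beside it stands a barrier of 14.0 kcal/mol in electronic energy above the complex of the two partners at ωB97M-V/def2-TZVP//B3LYP-D3(BJ)/def2-SVP in the gas phase.

Do C3-S5 and N9-C8 change together or one after the other? Along the path N9-C8 and C3-S5 change together. And how do N9-C8 and C3-S5 stand against each other at the transition state? At the transition state, N9-C8 and C3-S5 are about equally far along. How far have the bond changes come there? Judged by how far the bond changes have come at the transition state, 34% on average (under 40% early, over 60% late), the transition state is early; the per cent of the stretch says where it lies on the way, which is another measure.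

From the point at 46% of the stretch of the path in which the bonds change the energy has 30.9 kcal/mol yet to fall to the minimum at the product end of the path. For the step as a whole we have a reaction energy in electronic energy between the minima at the two ends of the path at B3LYP-D3(BJ)/def2-SVP in the gas phase that comes to -18.9 kcal/mol.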